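Start with the ring of reacting atoms, six of them at the saddle point, in this reaction: `[H]/[N:3]=[CH:8]/C.C[CH:7]([OH:1])[CH2:2]N>>C[CH:7]=[O:1].C[CH:8]([NH2:3])[CH2:2]N`. The steps of one class all share one pattern of changing bonds between the same elements; in this step a carbon-carbon bond forms, a hydrogen-nitrogen bond forms, a carbon-carbon bond breaks, a hydrogen-oxygen bond breaks, a carbon-oxygen single bond becomes a double bond and a carbon-nitrogen double bond becomes a single bond; the members are steps that start from two molecules, taken from a public data set and computed anew. Membership goes by the changing bonds and by which of them share an atom, not by what else the molecules bear; the largest member has 10 non-hydrogen atoms.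

What are you looking at on the left? The first molecule is the imine of acetaldehyde. Its N3 bears one hydrogen and a double bond to C8, and C8 bears a methyl group and one hydrogen. The second molecule is an amino alcohol. Its C7 bears a methyl group, one hydrogen and the hydroxyl oxygen O1, and O1 holds H1. C7 is also joined to C2, a methylene carbon that carries an amino group. Both molecules are neutral as drawn, with no formal charge on any atom.

Which bonds change around the ring? Read it from C8: C8-C2 forms, C2-C7 breaks, C7-O1 rises to a double bond, H1-O1 breaks, N3-H1 forms and C8-N3 drops to a single bond.

And what is new on the right? One product is acetaldehyde, whose O1 bears no hydrogen and is the oxygen of a carbonyl group at C7. The other is a diamine: C8 now bears C2 and an amino group, and that amino group is N3 with two hydrogens, one of them the former H1.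

The two barriers told here count from the separated molecules; in this class two molecules meet at the saddle point; all at B3LYP-D3(BJ)/def2-SVP, geometries and harmonic frequencies too, as ideal gases at 298.15 K and 1 atm each. From electronic to Gibbs free energy a barrier adds three changes: zero-point energy, thermal enthalpy, and entropy times minus the temperature. This step has an electronic barrier of 56.6 kcal/mol; in free energy it stands at 67.1 kcal/mol: a correction of +10.5 kcal/mol. By itself the entropy term is +12.4 kcal/mol: two molecules that moved freely are one unit at the saddle point, and that motion is now vibration. Four in five of 129 counted steps of the class show a correction from +9.9 kcal/mol to +12.4 kcal/mol, median +11.1 kcal/mol; this step's correction lies inside that range. With only the electronic barrier of a further step in hand: add 11.1 kcal/mol, keep 1.3 kcal/mol as margin; at least four of five counted steps lay inside. This step's own sum, 67.7 kcal/mol, misses the computed 67.1 kcal/mol by 0.6 kcal/mol: inside the margin. B3LYP-D3(BJ)/def2-SVP puts this step's electronic barrier too low: on the same geometries ωB97M-V/def2-TZVP gives 69.0 kcal/mol.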